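The question: which bonds change in this step, what stands at its reacting atoms, and where does its barrier lie among steps of its class?

In `C[N:2](C)[C:1][CH2:3]Oc1ccccc1>>C[N:2](C)/[CH:1]=[CH:3]/Oc1ccccc1`, C1 carries a dimethylamino group through N2, and its neighbour C3 carries a phenoxy group through an unlabelled oxygen. The step drawn here, read from left to right, is a 1,2-shift of hydrogen in a singlet carbene.

On the left, C1 is the carbene carbon: it has two bonds, one to N2 and one to C3, and bears no hydrogen. N2 holds two methyl groups besides its bond to C1. C3 is a methylene carbon with four bonds, to C1, to the phenoxy oxygen, to H3 and to an unnamed hydrogen. The reactant has no formal charge on any atom. The phenoxy group ends in a benzene ring of six carbons, attached to the oxygen at one of them, and this ring is drawn unchanged on both sides, as are the two methyl groups.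

The hydrogen that shifts is H3, which sits on the carbon bearing the oxygen. Between the two sides, H3-C3 breaks, H3-C1 forms and C3-C1 rises to a double bond. In the product `C[N:2](C)/[CH:1]=[CH:3]/Oc1ccccc1`, C1 bears N2 and the former H3, C3 bears the phenoxy oxygen and one hydrogen, and the drawn double bond places N2 and that oxygen on opposite sides.

Gas phase, electronic energies, barriers from the reactant at its lowest located minimum; the geometries come from B3LYP-D3(BJ)/def2-SVP. +2.5 kcal/mol: by so much this step's barrier moves from B3LYP-D3(BJ)/def2-SVP, 34.1 kcal/mol, to ωB97M-V/def2-TZVP, 36.6 kcal/mol. Eight of ten of the 117 steps of its class computed alike show a move between -0.7 kcal/mol and +2.2 kcal/mol, with a median of +0.8 kcal/mol: this step lies over the upper end of that span. A next step of this class computed alike: its barrier at B3LYP-D3(BJ)/def2-SVP plus the class's median, give or take 1.5 kcal/mol, is what to expect at ωB97M-V/def2-TZVP: it held in eight of ten or more of these steps. On this step itself 34.1 kcal/mol with the median added gives 34.9 kcal/mol, 1.7 kcal/mol from the 36.6 kcal/mol at ωB97M-V/def2-TZVP: outside that allowance; with nothing added the two barriers lie 2.5 kcal/mol apart; this step is one of the 117 steps counted.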